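`N[c:4]1o[cH:7][c:5](N)[c:8]1O`

Take the labels C4, C5, C7 and C8 in `N[c:4]1o[cH:7][c:5](N)[c:8]1O>>N[C:4]12O[CH:7]1[C:5](N)=[C:8]2O`: these are the atoms whose bonds have to be made and broken. The class of this step gathers steps that start from one molecule, drawn from a public data set and recomputed at one level, in each of which, as here, a carbon-carbon bond forms, an aromatic carbon-carbon bond becomes a double bond, two aromatic carbon-carbon bonds become single bonds and two aromatic carbon-oxygen bonds become single bonds. The sorting looks at the changing bonds and at which of them share an atom, at nothing beyond in the molecule; the members hold up to 10 non-hydrogen atoms.

The reactant is a furan, a five-membered ring of one oxygen and four carbons, running from the oxygen through C4, C8, C5 and C7 and back to the oxygen. C4 is bonded to the ring oxygen and carries an amino group. C7, on the other side of the oxygen, carries a hydrogen. C5 carries the second amino group, and C8, between C4 and C5, carries a hydroxyl group. One new bond has to be made: C4-C7 forms, joining the two carbons that flank the oxygen. Nothing has to be broken outright, and the other three changes are changes of bond order. C4-C8 drops to a single bond. C5-C7 drops to a single bond. C8-C5 rises to a double bond. The product is bicyclic, with the new C4-C7 bond shared by two rings: a three-membered ring closed by the oxygen and a four-membered carbon ring completed by C5 and C8. C4 now bears its amino group at a ring fusion, C7 its hydrogen at the other, and the amino and hydroxyl groups on C5 and C8 stand on the two ends of the new double bond.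

Measured from the minimum at the reactant end of the path, the two barriers share one level, B3LYP-D3(BJ)/def2-SVP, which also gave geometries and harmonic frequencies; the gas counts as ideal, 1 atm, 298.15 K; in this class one molecule passes through the saddle point. Three terms lead from the electronic barrier to the free energy of activation: zero-point energy, thermal enthalpy, and minus the temperature times the entropy, each as a change. This step's barrier is 75.6 kcal/mol in electronic energy and 73.4 kcal/mol in free energy: a correction of -2.2 kcal/mol. 57 steps counted for the class: a median correction of -2.7 kcal/mol, four in five between -3.5 kcal/mol and -1.8 kcal/mol; this step's correction lies inside that range. Taking 2.7 kcal/mol off the electronic barrier of each of these steps gave the one in free energy to within 0.9 kcal/mol in at least four cases in five: the margin to keep. Here: 75.6 kcal/mol less 2.7 kcal/mol leaves 72.9 kcal/mol, against 73.4 kcal/mol computed: 0.5 kcal/mol apart, inside the margin.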